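In `C[C:4]([O:6][CH2:3][C:7](C1OCCO1)=[CH2:1])=[S:2]>>C[C:4](=[O:6])[S:2][CH2:1][C:7](C1OCCO1)=[CH2:3]`, S2-C1 has to form and O6-C3 has to break. The step drawn here, read from left to right, is a concerted [3,3] rearrangement of an O-allylic thiono compound to the S-allylic thiolo compound. The drawing asks for changes at the double bonds as well. S2-C4 drops to a single bond and C4-O6 rises to a double bond; on the other arm of the chain, C7-C1 drops to a single bond and C3-C7 rises to a double bond. C4 carries a methyl group. C7, the middle carbon between the methylene ends C1 and C3, carries a five-membered ring with two oxygens, attached through the ring carbon that stands between those oxygens.

The drawing leaves the course of these changes open. Does the path pass through an intermediate? The path runs in one stage. Its saddle point has a single imaginary frequency of 388i cm-1, and the reacting atoms form a ring of six atoms there, in a chair. What are the distances in that ring? The calculation finds 2.64 Å for S2-C1 and 1.91 Å for O6-C3 at the transition state. The bond to be broken starts from O6-C3 measuring 1.44 Å at the reactant end of the path, and the new bond ends at S2-C1 measuring 1.84 Å at the product end of the path.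

Throughout, the bond orders are of Wiberg's kind, in the IAO basis and the charges are IAO charges, at B3LYP-D3(BJ)/def2-SVP. Which of the two bonds has come further by this point? S2-C1 stands at 27% of its change in bond order at the transition state, and O6-C3 stands at 53% of its change in bond order. Along the path S2-C1 lags behind O6-C3. In the motion across the saddle point, S2-C1 makes up 22% of the stretching of the two forming and breaking bonds in the imaginary mode, and O6-C3 makes up 78% of the stretching of the two forming and breaking bonds in the imaginary mode. What has happened meanwhile at the double bonds? Around C4 the optimised structure has S2-C4 with a bond order of 1.44 at the transition state and C4-O6 with a bond order of 1.41. Around C7 it has C3-C7 with a bond order of 1.32 and C7-C1 with a bond order of 1.57.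

Does charge shift onto the oxygen or the sulfur on the way to the saddle point? For oxygen the calculation has -0.29 e on O6 at the reactant end of the path and -0.40 e on O6 at the transition state. For sulfur it has -0.16 e on S2 at the reactant end of the path and -0.17 e on S2 at the transition state.

Where does this structure lie between reactant and product? Here this is an early transition state, and the two forming and breaking bonds have made 40% of their change in bond order on average at the transition state.

How high is the climb to it, and where does the step end? Throughout the energies, barriers are counted from the reactant at its lowest located minimum; unless something else is named they are given in free energy (low modes after Grimme, 1 M), in the gas phase, at ωB97M-V/def2-TZVP//B3LYP-D3(BJ)/def2-SVP. The climb comes out as a 32.1 kcal/mol barrier in free energy (low modes after Grimme, 1 M) above the reactant at its lowest located minimum at ωB97M-V/def2-TZVP//B3LYP-D3(BJ)/def2-SVP in the gas phase. The step closes with a reaction energy of -14.8 kcal/mol in free energy (low modes after Grimme, 1 M) between the reactant and the product, each at its lowest located minimum at ωB97M-V/def2-TZVP//B3LYP-D3(BJ)/def2-SVP in the gas phase.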